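`C[C:7]#[N+:9][N-:8]c1ccccc1.c1csc([C:6]#[CH:1])c1`

The bonds to be made are C7-C1 and N8-C6, and none has to be broken outright, in the reaction as drawn: `C[C:7]#[N+:9][N-:8]c1ccccc1.c1csc([C:6]#[CH:1])c1>>C[c:7]1[n:9][n:8](-c2ccccc2)[c:6](-c2cccs2)[cH:1]1`. The step drawn here, read from left to right, is a 1,3-dipolar cycloaddition of a nitrile imine to an alkyne. The left side holds two molecules. The nitrile imine `C[C:7]#[N+:9][N-:8]c1ccccc1` is an open chain of three atoms, C7, N9 and N8. C7 carries a methyl group and is triply bonded to N9, which bears the formal positive charge. N8 bears the formal negative charge and a phenyl group. The alkyne `c1csc([C:6]#[CH:1])c1` is a thiophene ring with an ethynyl group on the ring carbon next to sulfur. C6 is the alkyne carbon attached to that ring, and C1 is the terminal alkyne carbon, which bears one hydrogen. The product `C[c:7]1[n:9][n:8](-c2ccccc2)[c:6](-c2cccs2)[cH:1]1` is a neutral pyrazole, a five-membered ring of three carbons and two adjacent nitrogens. Its ring atoms stand in the order C7, N9, N8, C6, C1. The terminal carbon C1 is bonded to the methyl-bearing C7, and C6 to the phenyl-bearing N8. The triple bonds C7-N9 and C1-C6 of the left side are ring bonds on the right. The formal charges of the left side are absent on the right. The phenyl group on N8 and the thiophene ring on C6 stand on neighbouring ring atoms. By reaction energy is meant the difference between the separate, relaxed molecules of the two sides; only the level of the energy changes: the geometries are those of B3LYP-D3(BJ)/def2-SVP; the comparison is of electronic energies in the gas phase. This step's reaction energy reads -95.1 kcal/mol at B3LYP/def2-SVP and -104.9 kcal/mol at B3LYP-D3(BJ)/def2-SVP, a shift of -9.8 kcal/mol. In this class, with 384 steps counted, the same change of level shifts the reaction energy by -7.7 kcal/mol in the median, by -9.7 kcal/mol to -5.3 kcal/mol in eight of ten; this step, one of those counted, lies under that span. With a further step of this class in hand, the reaction energy at B3LYP-D3(BJ)/def2-SVP is estimated as the one at B3LYP/def2-SVP less 7.7 kcal/mol; the margin is 2.4 kcal/mol (how far the span above reaches from its median); that margin is on the change of level alone. For this step the rule yields -95.1 kcal/mol less 7.7 kcal/mol, that is -102.8 kcal/mol; the value computed at B3LYP-D3(BJ)/def2-SVP is -104.9 kcal/mol; the difference, 2.1 kcal/mol, is inside the margin; a step beyond the span's end nearer the median can still lie inside the margin, which is the span's longer side.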